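`CC(C)(C)O/[C:7]([CH:11]=[CH2:4])=[CH:2]/[CH:9]=[CH:1]\[CH3:3]>>CC(C)(C)O[C:7](=[CH:11]/[CH3:4])/[CH:2]=[CH:9]\[CH:1]=[CH2:3]`

`C/[C:7]([CH:11]=[CH2:4])=[CH:2]/[CH:9]=[CH:1]\[CH3:3]>>C[C:7](=[CH:11]/[CH3:4])/[CH:2]=[CH:9]\[CH:1]=[CH2:3]`

The two reactions shown share their class: either one, taken from left to right as drawn, is a [1,7]-sigmatropic hydrogen shift.

The tert-butoxy member and the methyl member share one open chain of seven carbon atoms, which runs C3, C1, C9, C2, C7, C11, C4 and carries three double bonds on each side of the arrow. On the left-hand side of each reaction, C3 is the methyl carbon at one end of this chain, and C4 is the methylene carbon at the other. On the right-hand side, C4 is the methyl carbon and C3 the methylene carbon. The H3-C4 bond forms and the H3-C3 bond breaks. C3-C1, C9-C2 and C7-C11 each rise to a double bond, while C1-C9, C2-C7 and C11-C4 each drop to a single bond. The one group that is changed stands on C7 on both sides: a tert-butoxy group, bound through its oxygen, in the tert-butoxy member, and a methyl group in the methyl member. C7 is thus an atom whose bonds change, with C2-C7 and C7-C11 both at this carbon. Along the chain, C7 lies two bonds from C4 and four bonds from C3.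

Reaction energies are ranked with their signs, the more negative being the lower, and not ranked at 1.0 kcal/mol or less apart; the same structures, those optimised in the gas phase, are used in both media; only the medium changes; the reaction energies stay electronic and at B3LYP-D3(BJ)/def2-SVP; a reaction energy is, for both members, the difference between the reactant and the product, each at its lowest located minimum, left-hand side subtracted from right-hand side.

For the reaction energy in the gas phase the calculation returns 0.9 kcal/mol for the tert-butoxy member and 3.1 kcal/mol for the methyl member: the tert-butoxy member is lower in reaction energy by 2.2 kcal/mol.

The tert-butoxy member has a reaction energy of 1.4 kcal/mol in a conductor-like polarizable continuum model of acetonitrile, the methyl member one of 3.2 kcal/mol: the tert-butoxy member is lower in reaction energy by 1.8 kcal/mol.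

Run the methyl member's reaction forwards and the tert-butoxy member's backwards, on paper: the energy of that exchange is the methyl member's reaction energy less the tert-butoxy member's.

Between the gas phase and the conductor-like model of acetonitrile the shifts in reaction energy are +0.5 kcal/mol for the tert-butoxy member, +0.1 kcal/mol for the methyl member: the difference goes from +2.2 kcal/mol to +1.8 kcal/mol, a change of 0.4 kcal/mol.

Within the class (140 counted pairs from 63 reactions), by size, reaction energies shift by 0.2 kcal/mol in the median and differences change by 0.2 kcal/mol; eight in ten differences change by no more than 0.6 kcal/mol; ranking is possible in the gas phase for 90 pairs: in the conductor-like model of acetonitrile the ranking comes out the same in 87, opposite in none, too close to call in 3; this pair was itself counted.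

Given a further pair from this class, estimate the difference in the conductor-like model of acetonitrile by the one in the gas phase; eight times out of ten the two lie within 0.6 kcal/mol; the ranking is kept in 87 of 90 ranked pairs; in this class one reaction energy alone shifts no more than a difference changes: 0.2 kcal/mol against 0.2 kcal/mol in the median; the accuracy of the continuum model is not what these counts test.

The rule, applied to this pair, misses by 0.4 kcal/mol, within the 0.6 kcal/mol allowed; the ranking is the same both times: the tert-butoxy member lies lower in the gas phase and in the conductor-like model of acetonitrile.

How often such an estimate holds was counted on some computed cases of the class; for further cases it may hold less often.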